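Question: for the addition of `CN(C)/C=C/C#N` to `Brc1ccoc1`, how does the computed barrier depend on the level of theory applied to the optimised structures?

Answer. Start from the structures as drawn. In `Br[c:7]1[cH:1][cH:3]o[cH:6]1` the five-membered ring holds one oxygen atom, and that oxygen is bonded to C3 and to C6. The bromine atom sits on C7, which is the neighbour of C6; C1 carries only hydrogen and links C7 to C3. In `CN(C)/[CH:4]=[CH:2]/C#N` the dimethylamino group stands on C4 and the cyano group on C2, across the C2-C4 double bond. The product `CN(C)[C@H:4]1[C@H:6]2O[C@H:3]([CH:1]=[C:7]2Br)[C@@H:2]1C#N` shows what has to happen. C3-C2 forms and C6-C4 forms, so the amino-bearing carbon ends up bonded to a neighbour of the brominated carbon of the old ring. C3-C1 drops to a single bond, C7-C6 drops to a single bond, and C2-C4 drops to a single bond. C1-C7 rises to a double bond, still with the bromine on C7, and the oxygen stays as a bridge from C3 to C6. At the saddle point the reacting atoms form a ring of six atoms, and the arrangement is endo.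

Two things are open. How high is the saddle point above the two molecules? How far does that number differ when the same optimised structures are evaluated by single points at the other levels?

The convention comes before any energy: the level is B3LYP-D3(BJ)/def2-SVP in the gas phase and the energies are given in electronic energy, unless something else is named; a barrier is counted from the separated molecules.

For the height of the saddle point, the barrier in electronic energy above the separated molecules in the gas phase, always with the saddle point and the minima on both sides as optimised at B3LYP-D3(BJ)/def2-SVP, comes to 25.9 kcal/mol at B3LYP-D3(BJ)/def2-SVP, 34.8 kcal/mol at B3LYP/6-31G(d) and 25.2 kcal/mol at M06-2X/6-31G(d).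

The reaction energies belong in a paragraph of their own. The geometry's own level yields a reaction energy of 0.9 kcal/mol in electronic energy between the separate, relaxed molecules of the two sides at B3LYP-D3(BJ)/def2-SVP in the gas phase. The single points on the minima give a reaction energy of 7.9 kcal/mol in electronic energy between the separate, relaxed molecules of the two sides at B3LYP/6-31G(d)//B3LYP-D3(BJ)/def2-SVP in the gas phase. Next comes a reaction energy of -7.1 kcal/mol in electronic energy between the separate, relaxed molecules of the two sides at M06-2X/6-31G(d)//B3LYP-D3(BJ)/def2-SVP in the gas phase.

Now the shifts of the barrier against the geometry's own level, in the same order of levels. In electronic energy in the gas phase, the change from B3LYP-D3(BJ)/def2-SVP to B3LYP/6-31G(d)//B3LYP-D3(BJ)/def2-SVP raises the barrier, counted from the separated molecules, by 9.0 kcal/mol. In electronic energy in the gas phase, the change from B3LYP-D3(BJ)/def2-SVP to M06-2X/6-31G(d)//B3LYP-D3(BJ)/def2-SVP moves the barrier, counted from the separated molecules, by 0.6 kcal/mol, which counts as about the same.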